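As drawn, `C=[C:3](C)[N@H+:9](C)[O-:6]` carries three different things on the nitrogen N9: a methyl group, a hydrogen, and the oxide oxygen O6, which bears the formal negative charge against the formal positive charge on N9. The fourth substituent is C3, an alkene carbon that holds a methyl group of its own and a terminal methylene end. In the product `C=[C:3](C)[O:6][NH:9]C` the same carbon sits on oxygen. Two bonds must therefore change: C3-O6 forms and N9-C3 breaks. The bond between N9 and O6 is drawn single on both sides, so the three reacting atoms close a ring of three at the saddle point, with C3 bridging its two neighbours. The hydrogen stays on N9 in both drawings.

What would one anticipate from these drawings alone? The forecaster reasoned that collapse of a charge-separated species to a neutral one should place the saddle point near the reactant side. It reasoned that the breaking bond would then be stretched but still held, and that the new contact to oxygen would still be distant. The forecaster judged that this stretch would count for a greater change in bond order than the gain in the distant contact, so that the breaking bond should be the further along of the two. For the height, the forecaster argued that a shift through so small a ring should be costly, and it thought the high starting energy of the charge-separated reactant would moderate that cost.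

Now the geometry. The calculation gives N9-C3 measuring 1.49 Å at the reactant end of the path, and at the saddle point it gives 1.66 Å for C3-O6 and 1.60 Å for N9-C3 at the transition state. On the forming bond, the forecast of 2.05 Å for C3-O6 came out 0.39 Å too long. On the breaking bond, the forecast of 1.80 Å for N9-C3 came out 0.20 Å too long.

How far has each bond come? A convention is needed here: charges are IAO charges and bond orders are Wiberg bond orders in the IAO basis, at B3LYP-D3(BJ)/def2-SVP. By that count, C3-O6 has made 48% of its change in bond order at the transition state, and N9-C3 has made 28% of its change in bond order. On the question of which bond has moved on, the blind forecast that N9-C3 would be further along than C3-O6 at the transition state does not hold: at the transition state, N9-C3 is less advanced than C3-O6. As for the position of the saddle point, the transition state is early.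

Where does the charge go in the bridged arrangement? The calculation gives a charge of -0.70 e on O6 at the reactant end of the path and a charge of -0.46 e on O6 at the transition state. For the migrating carbon it gives a charge of 0.12 e on C3 at the reactant end of the path and a charge of 0.26 e on C3 at the transition state.

There remains the energy, and for it a second convention: unless something else is named, an energy here is an electronic energy at M06-2X/def2-TZVP on geometries from B3LYP-D3(BJ)/def2-SVP in the gas phase, and a barrier is counted from the minimum at the reactant end of the path. The calculation gives a barrier of 35.5 kcal/mol in electronic energy above the minimum at the reactant end of the path at M06-2X/def2-TZVP//B3LYP-D3(BJ)/def2-SVP in the gas phase. The step ends with a reaction energy of -17.6 kcal/mol in electronic energy between the minima at the two ends of the path at M06-2X/def2-TZVP//B3LYP-D3(BJ)/def2-SVP in the gas phase. On the height of the climb, the blind forecast of 27.0 kcal/mol for the barrier in electronic energy above the minimum at the reactant end of the path at M06-2X/def2-TZVP//B3LYP-D3(BJ)/def2-SVP in the gas phase came out 8.5 kcal/mol too low.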